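Here is the step on the board, `[CH:6]#[N+:2][S-:7].Cc1cccc([C:1](C)=[O:5])c1>>Cc1cccc([C@:1]2(C)[S:7][N:2]=[CH:6][O:5]2)c1`: two bonds to make, C6-O5 and S7-C1. O5-C1 drops to a single bond, and C6-N2 is drawn triple on the left and double on the right. Reading the left side, we see the chain of atoms C6, N2 and S7, with a formal plus on N2, a formal minus on S7 and a hydrogen on C6. The ketone carbon C1 holds a methyl group and a benzene ring that has a methyl group of its own. On the right, S7 is bonded to C1 and O5 to C6, the formal charges are gone, and C1 carries four different groups. The product holds a five-membered ring of sulfur, nitrogen, oxygen and two carbons. As drawn, from left to right, this step is a 1,3-dipolar cycloaddition of a nitrile sulfide to a carbonyl group.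

So what do we mean when we say "the barrier" of this step? There is one saddle point. From which zero do we count it? How high does it stand above each zero? And how far does the number move when we change the method on the same geometries?

To talk about energies, we fix a convention: the level is ωB97M-V/def2-TZVP//B3LYP-D3(BJ)/def2-SVP in the gas phase and the energies are given in electronic energy, unless something else is named; a barrier is counted from the separated molecules. On that footing, the calculation gives a barrier in electronic energy above the separated molecules at ωB97M-V/def2-TZVP//B3LYP-D3(BJ)/def2-SVP in the gas phase that comes to 9.4 kcal/mol.

The two partners also form a complex at the reactant end of the path, and that minimum is a starting point of its own. Counted from there, we have a barrier in electronic energy above the complex of the two partners at ωB97M-V/def2-TZVP//B3LYP-D3(BJ)/def2-SVP in the gas phase that comes to 16.2 kcal/mol. How far apart do the two zeros lie at the level of the geometries? Counted from the complex of the two partners the barrier in electronic energy at B3LYP-D3(BJ)/def2-SVP in the gas phase is 8.3 kcal/mol higher than counted from the separated molecules. Keep basis-set superposition in mind: with a double-zeta basis, partners that sit close use each other's basis functions, so the complex and the saddle point both come out a few kcal/mol too low relative to the separated molecules.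

Now we leave the structures where they are and change the method. The barrier in electronic energy above the separated molecules in the gas phase, always with the saddle point and the minima on both sides as optimised at B3LYP-D3(BJ)/def2-SVP, comes to 5.3 kcal/mol at B3LYP-D3(BJ)/def2-SVP, 5.2 kcal/mol at B3LYP-D3(BJ)/6-31G(d), 6.9 kcal/mol at PBE0-D3(BJ)/def2-TZVP, 11.8 kcal/mol at ωB97X-D/def2-TZVP and 9.4 kcal/mol at ωB97M-V/def2-TZVP. We read each entry against the level of the geometries. Keeping the functional and changing the basis, going from B3LYP-D3(BJ)/def2-SVP to B3LYP-D3(BJ)/6-31G(d)//B3LYP-D3(BJ)/def2-SVP, in electronic energy in the gas phase, moves the barrier, counted from the separated molecules, by 0.1 kcal/mol, which counts as about the same. Changing functional and basis at once, going from B3LYP-D3(BJ)/def2-SVP to PBE0-D3(BJ)/def2-TZVP//B3LYP-D3(BJ)/def2-SVP, in electronic energy in the gas phase, raises the barrier, counted from the separated molecules, by 1.6 kcal/mol. With the next functional in the row, going from B3LYP-D3(BJ)/def2-SVP to ωB97X-D/def2-TZVP//B3LYP-D3(BJ)/def2-SVP, in electronic energy in the gas phase, raises the barrier, counted from the separated molecules, by 6.5 kcal/mol.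

Where does the step lead? The path ends with a reaction energy in electronic energy between the minima at the two ends of the path at B3LYP-D3(BJ)/def2-SVP in the gas phase that comes to -20.7 kcal/mol. The same path shows a reaction energy in electronic energy between the minima at the two ends of the path at ωB97M-V/def2-TZVP//B3LYP-D3(BJ)/def2-SVP in the gas phase that comes to -29.3 kcal/mol.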